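Here is today's step, so look at it with me: `FC(F)(F)[C:1](=[N+:6]=[N-:5])/[CH:8]=[N:9]/c1ccncc1>>FC(F)(F)[c:1]1[n:6][n:5][n:9](-c2ccncc2)[cH:8]1`.

The forecaster thought of the imine nitrogen N9 as the attacker and of the terminal diazo nitrogen N5 as its target. The lone pair of N9 would supply the electrons, and the multiple bonds of the chain would redistribute into an aromatic ring.

What can you read off the drawing for yourself? C1 carries the trifluoromethyl group and the diazo group. C8 is the imine carbon, and N9 carries the pyridyl group. The diazo group is drawn with a positive charge on N6 and a negative charge on N5. The new bond is N9-N5, and nothing is drawn as breaking. The product has a five-membered ring. Keep your eye also on C8-C1, N9-C8 and N6-N5 in the chain.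

The step drawn here, read from left to right, is a ring closure of an alpha-diazoimine to a 1,2,3-triazole.

And what of the substituents? The forecaster reasoned that the trifluoromethyl group would make the reactant reluctant to give up its diazo character. It reasoned that the pyridyl group would pull density from N9 and blunt its nucleophilicity. Neither effect was expected to be large. A rotation about C8-C1 should bring N9 within reach of N5, at a small cost in energy. The forecaster judged that the pull of the new aromatic ring would outweigh both substituent effects.

How far along the path would the saddle point stand? The forecaster reasoned that a strongly stabilised product would mean an early transition state. The forming N9-N5 bond should then still be long at that point, with the nitrogen orbitals only starting to overlap.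

Now let us turn to the calculation. The setting, unless another is named: free energy (harmonic, 1 atm), ωB97M-V/def2-TZVP//B3LYP-D3(BJ)/def2-SVP, the gas phase, with a barrier measured from the minimum at the reactant end of the path.

How high is the climb? The calculation gives a barrier that comes to 9.3 kcal/mol in free energy (harmonic, 1 atm) above the minimum at the reactant end of the path at ωB97M-V/def2-TZVP//B3LYP-D3(BJ)/def2-SVP in the gas phase. The blind forecast of 17.0 kcal/mol for the barrier in free energy (harmonic, 1 atm) above the minimum at the reactant end of the path at ωB97M-V/def2-TZVP//B3LYP-D3(BJ)/def2-SVP in the gas phase proved 7.7 kcal/mol too high.

What does the saddle point look like? It has a single imaginary frequency of 152i cm-1. The path runs in one stage. For the two ends of the path, you get a reaction energy of -19.4 kcal/mol in free energy (harmonic, 1 atm) between the minima at the two ends of the path at ωB97M-V/def2-TZVP//B3LYP-D3(BJ)/def2-SVP in the gas phase.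

Now take the new bond. The optimised structure has N9-N5 at 2.31 Å at the transition state. The forecast of 2.10 Å for N9-N5 proved 0.21 Å too short. In the closed ring you find N9-N5 at 1.36 Å at the product end of the path.

How far have the bonds come at the saddle point? The bond orders are of Wiberg's kind, in the IAO basis and the charges are IAO charges, at B3LYP-D3(BJ)/def2-SVP. Start with the two nitrogen atoms that the new bond joins. One of them has a charge of -0.29 e on N9 at the reactant end of the path and a charge of -0.25 e on N9 at the transition state. The other has a charge of -0.02 e on N5 at the reactant end of the path and a charge of 0.00 e on N5 at the transition state.

Then look at the bonds themselves. The new link has an N9-N5 bond order of 0.28. Along the chain you see a C8-C1 bond order of 1.20, an N9-C8 bond order of 1.67 and an N6-N5 bond order of 2.27. N9-N5 stands at 20% of its change in bond order.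

The blind forecast that the transition state would be early holds: the transition state is early.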